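`COC(=O)[N:6]=[N+:4]=[N-:2].c1cc(C[C:5]#[CH:9])co1>>COC(=O)[n:6]1[n:4][n:2][c:5](Cc2ccoc2)[cH:9]1`

`COC(=O)[N:6]=[N+:4]=[N-:2].FC(F)(F)OC[C:5]#[CH:9]>>COC(=O)[n:6]1[n:4][n:2][c:5](COC(F)(F)F)[cH:9]1`

The two reactions drawn here belong to one class: read from left to right, each is a 1,3-dipolar cycloaddition of an azide to an alkyne.

The azide is the same in both reactions: a chain of three nitrogens, N6, N4 and N2, with a methoxycarbonyl group on N6. The reacting end of the alkyne is the same as well: a terminal triple bond, C9-C5, with a hydrogen on C9 and a methylene carbon on C5. Two bonds form, N6-C9 and N2-C5, and no bond breaks as drawn. The nitrogen that carries the ester group is joined to the terminal carbon, and the nitrogen at the open end of the azide is joined to the carbon that carries the methylene. N4-N2 and C9-C5 stay joined and end up as ring bonds.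

The two reactions differ in the group on that methylene carbon. In the 3-furyl member, drawn at the top, it is a furan ring, five-membered with one oxygen. In the trifluoromethoxy member, drawn beneath it, it is an oxygen that carries a carbon with three fluorines. In both members the methylene carbon stands next to C5, an atom that takes on a new bond, and the changed group stands one atom further off. The product of each member is a triazole, a five-membered ring of three nitrogens and two carbons. The methoxycarbonyl group stays on N6, C9 keeps its hydrogen, and C5 carries the methylene carbon with the changed group.

Gaps of 1.0 kcal/mol or less are left uncalled; either member's barrier starts from the separated molecules; no structure is optimised anew in the solvent model: the geometries are the gas-phase ones; every barrier below is an electronic energy at B3LYP-D3(BJ)/def2-SVP.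

In the gas phase the calculation gives 13.3 kcal/mol for the 3-furyl member and 12.2 kcal/mol for the trifluoromethoxy member, a gap of 1.1 kcal/mol with the trifluoromethoxy member as the lower.

For the 3-furyl member the barrier in a conductor-like polarizable continuum model of acetonitrile is 15.7 kcal/mol, for the trifluoromethoxy member it is 14.7 kcal/mol, a gap of 1.0 kcal/mol: too close to call.

The change from the gas phase to the conductor-like model of acetonitrile moves the 3-furyl member's barrier by +2.4 kcal/mol and the trifluoromethoxy member's by +2.5 kcal/mol; taken as the trifluoromethoxy member's barrier less the 3-furyl member's, the gap is -1.1 kcal/mol in the gas phase and -1.0 kcal/mol in the conductor-like model of acetonitrile, a move of 0.1 kcal/mol.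

Over 420 counted pairs, made of 327 reactions of this class, the sizes of the moves have these medians: 2.0 kcal/mol for a barrier, 0.3 kcal/mol for a gap; for eight of ten gaps the move is 0.8 kcal/mol or less; counted over the 226 pairs whose gap is called in the gas phase: the same order in the conductor-like model of acetonitrile in 185, the other order in none, too close to call in 41; this pair is among those counted.

Where a further pair of the class comes in, take the gap in the gas phase as the estimate of the gap in the conductor-like model of acetonitrile, usually to within 0.8 kcal/mol; against a gap's 0.3 kcal/mol, a barrier's own median move is 2.0 kcal/mol: twice as much or more; these numbers are on the change of medium alone, not on how true the continuum model is.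

Here the gap moves by 0.1 kcal/mol and so lies within the 0.8 kcal/mol that eight of ten keep; the pair's order, called in the gas phase, comes too close to call in the conductor-like model of acetonitrile.

How often such an estimate holds was counted on some computed cases of the class; for further cases it may hold less often.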